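We begin at the board, with the step the forecaster looked at: `c1cc2c(c(c1)O)c(=O)cc([CH2:4]c1ccccc1)o2.c12ccccc2C(=O)[N:7](C1=O)[O:8]>>c1cc([CH:4]c2cc(=O)c3c(cccc3o2)O)ccc1.c1cccc2c1C([N:7](C2=O)[OH:8])=O`. The forecaster was shown the drawings, the bonds that change, the method and what was asked, and no number. As drawn, the step is a hydrogen atom transfer to the phthalimide N-oxyl radical.

The forecaster thought at once of the carbon-hydrogen bond at C4 as doubly activated. On our board C4 is a methylene carbon joined to a phenyl ring and to the pyranone ring. The forecaster reasoned that the radical left at C4 would spread into both rings. That bond should therefore be markedly weaker than a simple benzylic one. The forecaster judged the new oxygen-hydrogen bond at O8 to be moderately strong. It argued that the two carbonyl groups would make the oxyl radical electrophilic. The forecaster concluded that the step should release energy. Polar effects should give only limited help, since the chromone ring would withdraw electrons from C4. The forecaster assumed a usual intrinsic barrier for oxyl attack on benzylic hydrogens, and it expected the released energy to reduce that barrier. Counting from the bound partners should add a little back, since they would have to give up part of their stacking. The forecaster concluded with one figure for the barrier. For the geometry, it reasoned that a hydrogen moving between two heavy atoms would stay close to symmetric. The forecaster expected C4-H4 and H4-O8 to come out close to each other at the saddle point.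

Now we turn to the calculation, and counting starts at the complex of both partners, in gas-phase electronic energy. Both energies and geometries rest on OrbMol v2 (a neural network potential). The potential stands in for ωB97M-V with def2-TZVPD. A small network trained on similar steps at the potential's target DFT level corrected each electronic energy.

Let us take the energy question at once. For this abstraction the computation gives a barrier that comes to 22.4 kcal/mol. The blind guess of 9.0 kcal/mol for the barrier lies 13.4 kcal/mol under the calculated value. The start is one located arrangement of the partners, in one conformer, which need not be the lowest.

Now the geometry around O8, where the optimised structures have N7-O8 at 1.25 Å in the path's first minimum, N7-O8 at 1.31 Å in the transition state and N7-O8 at 1.36 Å at the path's end.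

Turning to the bond that breaks, we find C4-H4 at 1.09 Å at the reactant end of the path and C4-H4 at 1.32 Å in the transition structure. The forecast of 1.26 Å for C4-H4 is 0.06 Å shorter than the calculated value.

The bond that forms remains on our board, and here the computed structures show an H4-O8 distance of 0.97 Å at the path's product end and H4-O8 at 1.24 Å at the saddle point. The forecast of 1.27 Å for H4-O8 is 0.03 Å longer than the calculated value. Zero-point energy is not part of the electronic energies, and a hydrogen moves in this step.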